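The bonds to make and break, by their labels, come from this reaction: `C[C:5](=O)[O:7]N[CH:8]=[O:3]>>C[C:5](=O)[O:3][CH:8]1N[O:7]1`. What changes in this step is this: two carbon-oxygen bonds form, a carbon-oxygen bond breaks and a carbon-oxygen double bond becomes a single bond; the class of this step holds steps that start from one molecule, taken from two public data sets and computed anew, that share one pattern of such changes with it. Membership goes by the changing bonds and by which of them share an atom, not by what else the molecule bears; the largest member has 10 non-hydrogen atoms. C8-O7 forms and C5-O3 forms, C5-O7 breaks, and C8-O3 drops to a single bond. The reactant is an open chain with no ring as drawn. C5 is the carbon of an acetyl group: it bears a methyl group and a doubly bonded oxygen, and its third link is to O7. O7 is joined to the nitrogen, which carries one hydrogen and a formyl group. That formyl group is C8 with its own hydrogen and its double bond to O3, and O3 is a terminal oxygen with no other partner. At the saddle point the reacting atoms C5, O7, C8 and O3 form a ring of four atoms. New in the product is a three-membered ring of C8, O7 and the nitrogen. C8 now bears O3, O7, the nitrogen and its hydrogen, all by single bonds, and the acetyl group sits on O3. The two barriers told here count from the minimum at the reactant end of the path; in this class one molecule passes through the saddle point; all at B3LYP-D3(BJ)/def2-SVP in the gas phase, the geometries and harmonic frequencies too. Zero-point energy is what a molecule's vibrations keep at absolute zero; a barrier takes in its change from starting point to saddle point. This step has an electronic barrier of 65.6 kcal/mol; with zero-point energy it stands at 64.5 kcal/mol: a correction of -1.1 kcal/mol. 65 steps of the class are counted: their median correction is -1.8 kcal/mol, and four of five run from -3.2 kcal/mol to -1.1 kcal/mol; this step's correction lies at the upper end of that range. With only the electronic barrier of a further step in hand: take off 1.8 kcal/mol, keep 1.4 kcal/mol as margin; at least four of five counted steps lay inside. For this step the median correction gives 63.8 kcal/mol, the computed barrier 64.5 kcal/mol: a gap of 0.7 kcal/mol, inside the margin.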